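Student: Which number is the barrier of this step?

Tutor: Begin with what sits on the reacting atoms in `C[C:7](C)=[N+:8]=[N-:1].COC(C[C:4]#[CH:5])OC>>COC(C[C:4]1=[CH:5][N:1]=[N:8][C:7]1(C)C)OC`. C7 carries two methyl groups and is joined to N8, and N1 stands at the end of that chain. C4 is the inner carbon of the triple bond and bears a methylene that leads to a carbon with two methoxy groups. C5 is the terminal alkyne carbon and bears a hydrogen. The new bonds are C7-C4 and N1-C5, and the product holds a five-membered ring. The step drawn here, read from left to right, is a 1,3-dipolar cycloaddition of a diazo compound to an alkyne.

From the structures alone, one would expect the methyl groups to make C7 a better nucleophile. The forecaster thought they would also partly cancel that gain at the substituted carbon C4. The forecaster judged the alkyne unactivated because a methylene insulated its acetal group. For the energy of the whole step, the forecaster reasoned that two pi bonds would be traded for two new single bonds. It argued that the alkyne pi bond would be weak next to those new bonds. It thought that the product ring with its quaternary carbon would limit the gain.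

One convention comes before any energy: here the level is ωB97M-V/def2-TZVP//B3LYP-D3(BJ)/def2-SVP in the gas phase, energies are told in electronic energy and a barrier is measured from the separated molecules, save where something else is named. The calculation places the saddle point at a barrier that comes to 13.2 kcal/mol in electronic energy above the separated molecules at ωB97M-V/def2-TZVP//B3LYP-D3(BJ)/def2-SVP in the gas phase. The blind forecast of 15.0 kcal/mol for the barrier in electronic energy above the separated molecules at ωB97M-V/def2-TZVP//B3LYP-D3(BJ)/def2-SVP in the gas phase was 1.8 kcal/mol too high, which counts as a hit.

Now go through the kinds of energy. Zero-point energy brings a barrier that comes to 14.2 kcal/mol in electronic energy with zero-point energy above the separated molecules at ωB97M-V/def2-TZVP//B3LYP-D3(BJ)/def2-SVP in the gas phase. At B3LYP-D3(BJ)/def2-SVP in the gas phase, electronic energy with zero-point energy in place of electronic energy moves the barrier, counted from the separated molecules, by 1.0 kcal/mol: the two values count as about the same. Enthalpy brings a barrier that comes to 13.7 kcal/mol in enthalpy above the separated molecules at ωB97M-V/def2-TZVP//B3LYP-D3(BJ)/def2-SVP in the gas phase. In free energy the saddle point stands at a barrier that comes to 26.3 kcal/mol in free energy (harmonic, 1 atm) above the separated molecules at ωB97M-V/def2-TZVP//B3LYP-D3(BJ)/def2-SVP in the gas phase. At B3LYP-D3(BJ)/def2-SVP in the gas phase, free energy (harmonic, 1 atm) in place of electronic energy raises the barrier, counted from the separated molecules, by 13.1 kcal/mol.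

The treatment of low modes after Grimme gives each vibration an entropy between that of a harmonic oscillator and that of a free rotor, closer to the rotor the softer the vibration, and it leaves zero-point energy and enthalpy harmonic. That treatment gives a barrier that comes to 27.3 kcal/mol in free energy (low modes after Grimme, 1 atm) above the separated molecules at ωB97M-V/def2-TZVP//B3LYP-D3(BJ)/def2-SVP in the gas phase. The standard state is the next choice, and it brings a barrier that comes to 24.4 kcal/mol in free energy (harmonic, 1 M) above the separated molecules at ωB97M-V/def2-TZVP//B3LYP-D3(BJ)/def2-SVP in the gas phase. With the Grimme treatment the figure becomes a barrier that comes to 25.4 kcal/mol in free energy (low modes after Grimme, 1 M) above the separated molecules at ωB97M-V/def2-TZVP//B3LYP-D3(BJ)/def2-SVP in the gas phase.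

So far every count began at the separated molecules. The two partners also form a complex, and that minimum is a starting point of its own. The same saddle point then stands at a barrier that comes to 17.7 kcal/mol in electronic energy above the complex of the two partners at ωB97M-V/def2-TZVP//B3LYP-D3(BJ)/def2-SVP in the gas phase. In free energy the figure is a barrier that comes to 20.1 kcal/mol in free energy (harmonic, 1 atm) above the complex of the two partners at ωB97M-V/def2-TZVP//B3LYP-D3(BJ)/def2-SVP in the gas phase. Counted from the complex of the two partners the barrier in electronic energy at B3LYP-D3(BJ)/def2-SVP in the gas phase is 6.5 kcal/mol higher than counted from the separated molecules. Keep basis-set superposition in mind: with a double-zeta basis, partners that sit close use each other's basis functions, so the complex and the saddle point both come out a few kcal/mol too low relative to the separated molecules.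

Last comes where the step leads. The step ends at a reaction energy of -60.9 kcal/mol in electronic energy between the separate, relaxed molecules of the two sides at ωB97M-V/def2-TZVP//B3LYP-D3(BJ)/def2-SVP in the gas phase. The blind forecast of -42.0 kcal/mol for the reaction energy in electronic energy between the separate, relaxed molecules of the two sides at ωB97M-V/def2-TZVP//B3LYP-D3(BJ)/def2-SVP in the gas phase was 18.9 kcal/mol too high. The path has a reaction energy of -56.5 kcal/mol in electronic energy between the minima at the two ends of the path at ωB97M-V/def2-TZVP//B3LYP-D3(BJ)/def2-SVP in the gas phase. The path also has a reaction energy of -51.3 kcal/mol in electronic energy between the minima at the two ends of the path at B3LYP-D3(BJ)/def2-SVP in the gas phase.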